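The bonds to be made and broken carry their atom labels in `CC[N:8]=[N+:4]=[N-:9].CC(=O)[C:5](C)=[CH2:1]>>CC[N:8]1[N:4]=[N:9][CH2:1][C@:5]1(C)C(C)=O`. The step drawn here, read from left to right, is a 1,3-dipolar cycloaddition of an azide to an alkene.

On the left stand two molecules. The azide is ethyl azide, a chain of three nitrogens, N8, N4 and N9, with the ethyl group on N8. N4 carries a formal plus charge and N9 a formal minus charge. N9, the other end of the chain, bears no group at all. The alkene partner is a ketone with its double bond between C5 and C1: C5 bears a methyl group and an acetyl group, and C1 is a methylene end with two hydrogens. On the right stands one molecule, a five-membered ring of N8, N4, N9, C1 and C5, three nitrogens and two carbons. Two bonds are new on that side: N8-C5 and N9-C1. No bond is lost outright: C5-C1 drops to a single bond, and N8-N4 drops to a single bond. The formal charges on N4 and N9 are gone from the drawing. C5 now holds N8, C1, the methyl group and the acetyl group, and its configuration is drawn as one definite hand.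

Each reaction energy is taken between the separate, relaxed molecules of the two sides; one set of geometries, optimised at B3LYP-D3(BJ)/def2-SVP, serves both levels; the energies are electronic, in the gas phase. This step's reaction energy reads -26.0 kcal/mol at B3LYP-D3(BJ)/def2-SVP and -29.4 kcal/mol at ωB97M-V/def2-TZVP; the shift is -3.4 kcal/mol. Within the class, over 636 counted steps, the same change of level shifts the reaction energy by -2.8 kcal/mol in the median, by -3.9 kcal/mol to -1.6 kcal/mol in eight of ten; this step, one of those counted, lies inside that span. With a further step of this class in hand, take 2.8 kcal/mol off its reaction energy at B3LYP-D3(BJ)/def2-SVP to estimate the one at ωB97M-V/def2-TZVP, usually to within 1.2 kcal/mol (how far that span reaches from its median); such a margin covers the move from one level to the other and says nothing of the error left at the second. Worked on this step, -26.0 kcal/mol less 2.8 kcal/mol makes -28.8 kcal/mol, where ωB97M-V/def2-TZVP gives -29.4 kcal/mol, 0.6 kcal/mol away, inside the margin.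

How often such an estimate holds was counted on some computed cases of the class; for further cases it may hold less often.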